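In `C=[C:5]([CH:2]=O)/[C:6](C)=[N:3]/N` the carbon C5 carries three groups: a terminal methylene joined by a double bond, the formyl carbon C2, and the hydrazone carbon C6. C6 in turn bears a methyl group and is doubly bonded to N3, which holds an amino group. The product `C=[C:5]1[N:3](N)[C:6]1(C)[CH:2]=O` contains a three-membered ring made of C5, N3 and C6. The methylene group still stands on C5, the amino group still on N3, and C6 now carries both the methyl and the formyl group. Reading one structure against the other gives the bookkeeping. C5-C2 breaks, which detaches the formyl group from its original carbon. C6-C2 forms, which places that group on the neighbouring carbon. C5-N3 forms, which closes the small ring. C6-N3 drops to a single bond. The formyl carbon thus migrates between adjacent carbons while nitrogen takes up the position it vacates. At the saddle point the reacting atoms C2, C5, N3 and C6 form a ring of four atoms.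

The saddle point and the minima on both sides of it were optimised at B3LYP-D3(BJ)/def2-SVP, and every other level enters as a single point on those structures. Three questions are open. How high does a saddle point lie at which one carbon-carbon bond is exchanged for another while a small ring closes? What does the product minimum cost relative to the open-chain reactant? By how much does each number depend on the level chosen? As a convention for all that comes next, energies are given in electronic energy at B3LYP-D3(BJ)/def2-SVP in the gas phase, unless something else is named, and a barrier is counted from the minimum at the reactant end of the path.

For the height of the saddle point, the barrier in electronic energy above the minimum at the reactant end of the path in the gas phase, always with the saddle point and the minima on both sides as optimised at B3LYP-D3(BJ)/def2-SVP, comes to 89.9 kcal/mol at B3LYP-D3(BJ)/def2-SVP, 90.1 kcal/mol at B3LYP/def2-SVP and 92.0 kcal/mol at ωB97M-V/def2-TZVP.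

The energy of the ring-closed product is a separate matter. The geometry's own level yields a reaction energy in electronic energy between the minima at the two ends of the path at B3LYP-D3(BJ)/def2-SVP in the gas phase that comes to 32.7 kcal/mol. Next in the order of levels stands a reaction energy in electronic energy between the minima at the two ends of the path at B3LYP/def2-SVP//B3LYP-D3(BJ)/def2-SVP in the gas phase that comes to 32.3 kcal/mol. The third level provides a reaction energy in electronic energy between the minima at the two ends of the path at ωB97M-V/def2-TZVP//B3LYP-D3(BJ)/def2-SVP in the gas phase that comes to 30.1 kcal/mol.

There remain the shifts of the barrier against the geometry's own level, taken in the same order. For the first of the two single-point levels, in electronic energy in the gas phase, the change from B3LYP-D3(BJ)/def2-SVP to B3LYP/def2-SVP//B3LYP-D3(BJ)/def2-SVP moves the barrier, counted from the minimum at the reactant end of the path, by 0.1 kcal/mol, which counts as about the same. For the second, in electronic energy in the gas phase, the change from B3LYP-D3(BJ)/def2-SVP to ωB97M-V/def2-TZVP//B3LYP-D3(BJ)/def2-SVP raises the barrier, counted from the minimum at the reactant end of the path, by 2.1 kcal/mol.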